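`COC(=O)[C@H]1[C@H](C(C)=O)[C@@:9]2(C)[N:3]=[CH:6][C@@H:7]1[N:4]=[N:2]2`

Start with the two bridgehead carbons of the reactant, C9 and C7. C9 carries a methyl group, and C7 carries a hydrogen. And their neighbours? The ring carbon bonded to C9 bears an acetyl group, the ring carbon bonded to C7 bears a methyl ester group, and each of these two carbons also has one hydrogen. The step as drawn is `COC(=O)[C@H]1[C@H](C(C)=O)[C@@:9]2(C)[N:3]=[CH:6][C@@H:7]1[N:4]=[N:2]2>>COC(=O)[C@H]1[C@H](C(C)=O)[C:9](C)=[N:3][CH:6]=[CH:7]1.[N:4]#[N:2]`. As drawn, from left to right, this step is a retro-Diels-Alder loss of dinitrogen from the bicyclic adduct of an azine and an alkene.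

What links the bridgeheads? You can trace three bridges of two atoms each. One is the pair N2 and N4, joined by a double bond, with N2 on C9 and N4 on C7. Another is the pair N3 and C6, also joined by a double bond, with N3 on C9 and C6 on C7; C6 carries a hydrogen. The third is the pair of carbons with the acetyl and ester groups, joined by a single bond. Any two of these bridges make a six-membered ring.

Which bonds must break? There are two, C9-N2 and N4-C7, and they are the ones that tie the nitrogen pair to the carbon skeleton. N2 and N4 depart as dinitrogen, with a triple bond between them. And what is new in the ring? C9-N3 rises to a double bond, C6-N3 drops to a single bond, and C7-C6 rises to a double bond. The product has one six-membered ring with N3 as its single nitrogen, and C9 and C7 now have three neighbours each.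

On geometries from B3LYP-D3(BJ)/def2-SVP throughout: electronic energies in the gas phase, with barriers from the reactant at its lowest located minimum. This step's barrier is 6.1 kcal/mol at B3LYP/def2-SVP and 6.7 kcal/mol at B3LYP-D3(BJ)/def2-SVP: it moves by +0.6 kcal/mol. Eight of ten of the 376 steps of its class computed alike show a move between +0.1 kcal/mol and +0.6 kcal/mol, with a median of +0.3 kcal/mol: this step lies at the upper edge of that span. The class's median move is small, +0.3 kcal/mol, so it is the allowance that counts; what carries over to a next step computed alike is the barrier at B3LYP/def2-SVP plus the class's median, with an allowance of 0.3 kcal/mol, as an estimate of the barrier at B3LYP-D3(BJ)/def2-SVP: it held in eight of ten or more of these steps. This step's own two misses: 0.6 kcal/mol with nothing added, 0.3 kcal/mol with the median added (6.4 kcal/mol against 6.7 kcal/mol); the second is within the allowance. This step is one of the 376 steps counted.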